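The bonds at stake can be read from `COC(OC)[C:4]#[CH:9].C[BH:8]C>>COC(OC)/[CH:4]=[CH:9]/[B:8](C)C`: C9-B8 forms, C4-H8 forms and B8-H8 breaks. As drawn, from left to right, this step is a hydroboration of an alkyne by a free monomeric borane, boron and hydrogen adding to one side over four centres. Partner A is `[CH:9]#[C:4]C(OC)OC`, which bears C4 and C9, and partner B is `C[BH:8]C`, which bears H8 and B8. C9 is the end carbon of the triple bond and carries its own hydrogen. C4 is the inner carbon, joined to a carbon that holds two methoxy groups. B8 carries two methyl groups besides H8. C9-C4 is drawn triple on the left and double on the right. In the product, B8 stands on C9 and the former H8 stands on C4.

What does the transition state look like when these atoms come together? The optimised structure has a single imaginary frequency of 217i cm-1 and lengths of 1.88 Å for C9-B8 and 2.02 Å for C4-H8 and 1.23 Å for B8-H8 at the transition state. For comparison, the breaking bond starts with B8-H8 measuring 1.21 Å at the reactant end of the path. The product holds C9-B8 measuring 1.56 Å at the product end of the path and C4-H8 measuring 1.10 Å.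

Now the bond orders. The charges are IAO charges and the bond orders are of Wiberg's kind, in the IAO basis, at B3LYP-D3(BJ)/def2-SVP. How far has each bond come? C9-B8 has covered 41% of the way to its product bond order at the transition state, while C4-H8 has covered 6% of the way to its product bond order. For the bond that breaks, B8-H8 has covered 14% of the way to its product bond order. Which of the new bonds has come further? C9-B8 is further along than C4-H8 at the transition state, because the bond order of C4-H8 at the transition state, 0.06, is smaller than that of C9-B8, 0.44. And how does the breaking bond stand against C9-B8? At the transition state, B8-H8 is less advanced than C9-B8. Where does all this put the transition state between the two ends? The three forming and breaking bonds have made 20% of their change in bond order on average at the transition state, and the saddle point is early. Is anything waiting between the two ends of the path? The path has a single stage. What moves in the imaginary mode? C4-H8 makes up 66% of the stretching of the three forming and breaking bonds in the imaginary mode, and C9-B8 makes up 34% of the stretching of the three forming and breaking bonds in the imaginary mode.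

Which partner gives electrons? Partner A has given up 0.24 e of charge at the transition state, and partner B has taken up 0.24 e of charge at the transition state. At boron, the calculation has B8 with a charge of 0.22 e at the reactant end of the path and B8 with a charge of 0.03 e at the transition state. Which pair of orbitals lies closer? The gap from the HOMO of partner A to the LUMO of partner B at B3LYP-D3(BJ)/def2-SVP, 6.7 eV, is smaller than the gap from the HOMO of partner B to the LUMO of partner A at B3LYP-D3(BJ)/def2-SVP, 9.0 eV.

Here the level is ωB97M-V/def2-TZVP//B3LYP-D3(BJ)/def2-SVP in the gas phase, energies are told in electronic energy and a barrier is measured from the complex of the two partners, save where something else is named. What does it cost to bend each partner into shape? The electronic distortion energy of partner B at B3LYP-D3(BJ)/def2-SVP in the gas phase, 14.7 kcal/mol, is larger than that of partner A, 3.9 kcal/mol. Once bent, the two partners meet with an electronic interaction energy of -18.4 kcal/mol between the two distorted partners at the transition state at B3LYP-D3(BJ)/def2-SVP in the gas phase.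

How high is the climb? In the calculation, keeping the structures of the saddle point and of the minima on both sides as B3LYP-D3(BJ)/def2-SVP gave them, the barrier in electronic energy above the complex of the two partners in the gas phase is 5.9 kcal/mol at B3LYP-D3(BJ)/def2-SVP, 6.4 kcal/mol at M06-2X/6-311+G(d,p), 5.8 kcal/mol at M06-2X/def2-TZVP, 7.1 kcal/mol at ωB97X-D/def2-TZVP and 5.7 kcal/mol at ωB97M-V/def2-TZVP. Where does the step end? The calculation arrives at a -49.4 kcal/mol reaction energy in electronic energy between the minima at the two ends of the path at ωB97M-V/def2-TZVP//B3LYP-D3(BJ)/def2-SVP in the gas phase.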